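Start with what sits around the reacting atoms in `C/[N:5]=[C:1](\C)[O:7][C:3](=O)c1ccc(Br)cc1>>C[N:5]([C:1](C)=[O:7])[C:3](=O)c1ccc(Br)cc1`. N5 carries a methyl group and is double-bonded to C1. C1 carries a second methyl group and O7. O7 is bonded to C3, the carbonyl carbon that bears the bromophenyl ring.

As drawn, from left to right, this step is a Mumm rearrangement.

What has to change? N5-C3 forms and O7-C3 breaks, while C1-O7 rises to a double bond and C1-N5 drops to a single bond.

What would you expect from these structures alone? The forecaster reasoned that the aroyl group would pass from O7 to N5 in one concerted motion. It thought the lone pair on N5 was already placed to attack C3. The forecaster argued that N5 would have to give up its double bond before the new carbonyl was complete. The forecaster expected a costly saddle point. It reasoned that two carbonyls sharing the lone pair on N5 would favour the product. The forecaster expected a carbon-oxygen double bond in place of a carbon-nitrogen double bond to help too, and it judged the step strongly downhill.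

Now the calculation: what follows is electronic energy at ωB97M-V/def2-TZVP on geometries from B3LYP-D3(BJ)/def2-SVP in the gas phase wherever nothing else is named, with each barrier counted from the reactant at its lowest located minimum. How high is the saddle point? The calculation arrives at a barrier in electronic energy above the reactant at its lowest located minimum at ωB97M-V/def2-TZVP//B3LYP-D3(BJ)/def2-SVP in the gas phase that comes to 22.0 kcal/mol. The blind forecast of 28.0 kcal/mol for the barrier in electronic energy above the reactant at its lowest located minimum at ωB97M-V/def2-TZVP//B3LYP-D3(BJ)/def2-SVP in the gas phase lies 6.0 kcal/mol over the calculated value.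

Now keep the same saddle point and change the kind of energy. Zero-point energy is the vibrational energy that a molecule keeps even at absolute zero. Including it, you get a barrier in electronic energy with zero-point energy above the reactant at its lowest located minimum at ωB97M-V/def2-TZVP//B3LYP-D3(BJ)/def2-SVP in the gas phase that comes to 20.8 kcal/mol. Enthalpy brings a barrier in enthalpy above the reactant at its lowest located minimum at ωB97M-V/def2-TZVP//B3LYP-D3(BJ)/def2-SVP in the gas phase that comes to 20.7 kcal/mol. Moving on, you reach a barrier in free energy (harmonic, 1 atm) above the reactant at its lowest located minimum at ωB97M-V/def2-TZVP//B3LYP-D3(BJ)/def2-SVP in the gas phase that comes to 21.0 kcal/mol. The standard state comes next, with a barrier in free energy (harmonic, 1 M) above the reactant at its lowest located minimum at ωB97M-V/def2-TZVP//B3LYP-D3(BJ)/def2-SVP in the gas phase that comes to 21.0 kcal/mol. Treating the low modes gives a barrier in free energy (low modes after Grimme, 1 atm) above the reactant at its lowest located minimum at ωB97M-V/def2-TZVP//B3LYP-D3(BJ)/def2-SVP in the gas phase that comes to 20.9 kcal/mol. With both changes, you have a barrier in free energy (low modes after Grimme, 1 M) above the reactant at its lowest located minimum at ωB97M-V/def2-TZVP//B3LYP-D3(BJ)/def2-SVP in the gas phase that comes to 20.9 kcal/mol.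

What if you keep the geometries and change the level? Here the barrier in electronic energy above the reactant at its lowest located minimum in the gas phase, always with the saddle point and the minima on both sides as optimised at B3LYP-D3(BJ)/def2-SVP, comes to 21.2 kcal/mol at B3LYP-D3(BJ)/def2-SVP, 20.0 kcal/mol at PBE0-D3(BJ)/def2-SVP, 21.9 kcal/mol at ωB97X-D/def2-SVP and 22.0 kcal/mol at ωB97M-V/def2-TZVP. In electronic energy in the gas phase, the change from B3LYP-D3(BJ)/def2-SVP to PBE0-D3(BJ)/def2-SVP//B3LYP-D3(BJ)/def2-SVP lowers the barrier, counted from the reactant at its lowest located minimum, by 1.1 kcal/mol. By the same measure, in electronic energy in the gas phase, the change from B3LYP-D3(BJ)/def2-SVP to ωB97X-D/def2-SVP//B3LYP-D3(BJ)/def2-SVP moves the barrier, counted from the reactant at its lowest located minimum, by 0.8 kcal/mol, which counts as about the same.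

And what does a surrounding continuum do? For the first solvent, going from the gas phase to a conductor-like polarizable continuum model of acetonitrile at B3LYP-D3(BJ)/def2-SVP, in electronic energy, lowers the barrier, counted from the reactant at its lowest located minimum, by 2.1 kcal/mol. With the other model of that solvent, going from the gas phase to the SMD (solvation model based on density) continuum model of acetonitrile at B3LYP-D3(BJ)/def2-SVP, in electronic energy, lowers the barrier, counted from the reactant at its lowest located minimum, by 2.5 kcal/mol. Then take the second solvent: going from the gas phase to a conductor-like polarizable continuum model of toluene at B3LYP-D3(BJ)/def2-SVP, in electronic energy, lowers the barrier, counted from the reactant at its lowest located minimum, by 1.1 kcal/mol. With its other model, going from the gas phase to the SMD (solvation model based on density) continuum model of toluene at B3LYP-D3(BJ)/def2-SVP, in electronic energy, lowers the barrier, counted from the reactant at its lowest located minimum, by 2.0 kcal/mol.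

Where does the step lead? The path ends with a reaction energy of -15.1 kcal/mol in electronic energy between the minima at the two ends of the path at ωB97M-V/def2-TZVP//B3LYP-D3(BJ)/def2-SVP in the gas phase. The calculation also has a reaction energy of -16.5 kcal/mol in electronic energy between the minima at the two ends of the path at B3LYP-D3(BJ)/def2-SVP in the gas phase. Next comes a reaction energy of -14.2 kcal/mol in electronic energy between the separate, relaxed molecules of the two sides at ωB97M-V/def2-TZVP//B3LYP-D3(BJ)/def2-SVP in the gas phase. The blind forecast of -17.0 kcal/mol for the reaction energy in electronic energy between the separate, relaxed molecules of the two sides at ωB97M-V/def2-TZVP//B3LYP-D3(BJ)/def2-SVP in the gas phase lies 2.8 kcal/mol under the calculated value.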